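`CC(C)[O:8][C:1]1(CC(=O)C(F)(F)F)[N:7]=[N:6]1`

How high is the barrier of the step below at each of several levels of theory, and what does the step amount to from one side to the other?

C1 is the carbon of a three-membered ring, and its two ring partners, N6 and N7, are joined to each other by a double bond. C1 also bears the oxygen O8 of an isopropoxy group and a methylene carbon, and that methylene leads on to a ketone carbonyl carrying a trifluoromethyl group. The step as drawn is `CC(C)[O:8][C:1]1(CC(=O)C(F)(F)F)[N:7]=[N:6]1>>CC(C)[O:8][C:1]CC(=O)C(F)(F)F.[N:7]#[N:6]`. Both C1-N7 and C1-N6 break. N6 and N7 leave as a free triple-bonded pair, and C1 keeps two bonds, one to O8 and one to the methylene carbon. The step drawn here, read from left to right, is a loss of dinitrogen from a diazirine to a carbene.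

The saddle point and the minima on both sides were optimised at B3LYP-D3(BJ)/def2-SVP, and every other level here is a single point on those geometries. Here the level is B3LYP-D3(BJ)/def2-SVP in the gas phase, energies are told in electronic energy and a barrier is measured from the reactant at its lowest located minimum, save where something else is named. Two questions stay open. What does going from the geometry's own level to each of the other levels do to the barrier? And what value does the barrier take at each of them?

Three of the single-point levels carry one functional name and differ in basis set, and they are taken one basis set after another. The fourth level has a functional name of its own and comes at the end. For the first of the three, set against B3LYP-D3(BJ)/def2-SVP, M06-2X/6-31G(d)//B3LYP-D3(BJ)/def2-SVP raises the barrier, counted from the reactant at its lowest located minimum, by 7.8 kcal/mol; both barriers are in electronic energy in the gas phase. With the next basis set, set against B3LYP-D3(BJ)/def2-SVP, M06-2X/6-311+G(d,p)//B3LYP-D3(BJ)/def2-SVP raises the barrier, counted from the reactant at its lowest located minimum, by 7.1 kcal/mol; both barriers are in electronic energy in the gas phase. For the third, set against B3LYP-D3(BJ)/def2-SVP, M06-2X/def2-TZVP//B3LYP-D3(BJ)/def2-SVP raises the barrier, counted from the reactant at its lowest located minimum, by 6.7 kcal/mol; both barriers are in electronic energy in the gas phase. For the fourth level, set against B3LYP-D3(BJ)/def2-SVP, ωB97X-D/def2-TZVP//B3LYP-D3(BJ)/def2-SVP raises the barrier, counted from the reactant at its lowest located minimum, by 5.2 kcal/mol; both barriers are in electronic energy in the gas phase.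

Now the barriers themselves, in the same order, starting from the geometry's own level. The saddle point lies there at a barrier that comes to 25.8 kcal/mol in electronic energy above the reactant at its lowest located minimum at B3LYP-D3(BJ)/def2-SVP in the gas phase. Next comes a barrier that comes to 33.6 kcal/mol in electronic energy above the reactant at its lowest located minimum at M06-2X/6-31G(d)//B3LYP-D3(BJ)/def2-SVP in the gas phase. The second basis set brings a barrier that comes to 32.9 kcal/mol in electronic energy above the reactant at its lowest located minimum at M06-2X/6-311+G(d,p)//B3LYP-D3(BJ)/def2-SVP in the gas phase. The third has a barrier that comes to 32.5 kcal/mol in electronic energy above the reactant at its lowest located minimum at M06-2X/def2-TZVP//B3LYP-D3(BJ)/def2-SVP in the gas phase. The series closes with a barrier that comes to 31.0 kcal/mol in electronic energy above the reactant at its lowest located minimum at ωB97X-D/def2-TZVP//B3LYP-D3(BJ)/def2-SVP in the gas phase.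

How do the separated carbene and dinitrogen stand against the diazirine at these levels? The geometry's own level has a reaction energy of 4.6 kcal/mol in electronic energy between the separate, relaxed molecules of the two sides at B3LYP-D3(BJ)/def2-SVP in the gas phase. The single points, in the same order, begin with a reaction energy of 8.4 kcal/mol in electronic energy between the separate, relaxed molecules of the two sides at M06-2X/6-31G(d)//B3LYP-D3(BJ)/def2-SVP in the gas phase. Then the calculation has a reaction energy of 3.0 kcal/mol in electronic energy between the separate, relaxed molecules of the two sides at M06-2X/6-311+G(d,p)//B3LYP-D3(BJ)/def2-SVP in the gas phase. The third of the basis sets brings a reaction energy of 2.3 kcal/mol in electronic energy between the separate, relaxed molecules of the two sides at M06-2X/def2-TZVP//B3LYP-D3(BJ)/def2-SVP in the gas phase. The fourth level closes the series with a reaction energy of 1.8 kcal/mol in electronic energy between the separate, relaxed molecules of the two sides at ωB97X-D/def2-TZVP//B3LYP-D3(BJ)/def2-SVP in the gas phase.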